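Note to self on this one. The forecaster could see the structures, the bonds that change, the level and the medium; it could not see a single number of the calculation.

The step, with labels on the reacting atoms: `COC(=O)[C:6](COC/[CH:9]=[CH:4]/[CH:5]=[CH2:7])=[CH2:3]>>COC(=O)[C@:6]12COC[C@@H:9]1[CH:4]=[CH:5][CH2:7][CH2:3]2`

The step drawn here, read from left to right, is an intramolecular Diels-Alder reaction.

Reading the drawing: C6 carries the ester group and a double bond to C3. From C6 a methylene, an ether oxygen and a second methylene lead to C9. C9 starts the chain C9, C4, C5, C7, with double bonds at C4-C9 and C7-C5, and C7 is a methylene end. Two bonds form, C7-C3 and C9-C6. C5-C4 rises to a double bond, while C7-C5, C4-C9 and C3-C6 each drop to a single bond. The product has a five-membered ring holding the ether oxygen, fused to a six-membered carbon ring.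

The forecaster reasoned that the ester group would polarize the dienophile, with C3 expected to carry the larger coefficient for bond formation. It expected C9-C6 to trail because C6 would become a quaternary carbon and lose its conjugation with the ester. The tether should pull C9 toward C6 and should offset part of that. The forecaster concluded that C7-C3 should be clearly shorter than C9-C6 at the transition state. For the barrier, the forecaster judged that the ester and the tether should help, while the forming quaternary centre and the closure of the five-membered ring should oppose. It expected a central transition state, with both bonds partly formed.

Now the calculated side.

Here the level is ωB97M-V/def2-TZVP//B3LYP-D3(BJ)/def2-SVP in the gas phase, energies are told in free energy (harmonic, 1 M) and a barrier is measured from the reactant at its lowest located minimum, save where something else is named.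

The open chain has to clear a barrier that comes to 28.6 kcal/mol above the reactant at its lowest located minimum, in free energy (harmonic, 1 M) at ωB97M-V/def2-TZVP//B3LYP-D3(BJ)/def2-SVP in the gas phase. The blind forecast of 25.0 kcal/mol for the barrier in free energy (harmonic, 1 M) above the reactant at its lowest located minimum at ωB97M-V/def2-TZVP//B3LYP-D3(BJ)/def2-SVP in the gas phase came out 3.6 kcal/mol too low.

Past the saddle point comes a reaction energy of -25.2 kcal/mol between the reactant and the product, each at its lowest located minimum, in free energy (harmonic, 1 M) at ωB97M-V/def2-TZVP//B3LYP-D3(BJ)/def2-SVP in the gas phase.

Next, the geometry of the two new bonds. The optimised saddle point has C7-C3 at 2.23 Å at the transition state. The forecast of 2.15 Å for C7-C3 came out 0.08 Å too short, which counts as a hit. The other new bond in that structure is C9-C6 at 2.30 Å. The forecast of 2.45 Å for C9-C6 came out 0.15 Å too long, which counts as a hit. For reference, the product carries C7-C3 at 1.55 Å at the product end of the path and C9-C6 at 1.55 Å.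

On to electron counts between atoms. By bond order is meant the Wiberg bond order in the IAO basis, by charge the IAO charge, at B3LYP-D3(BJ)/def2-SVP. The forming pair shows a bond order of 0.38 for C7-C3 at the transition state and a bond order of 0.25 for C9-C6. Along the four-carbon chain the saddle point has a bond order of 1.35 for C5-C4, a bond order of 1.52 for C7-C5 and a bond order of 1.52 for C4-C9. The drawn double bond on C6 comes in with a bond order of 1.47 for C3-C6. For the forming pair the calculation also has a synchronicity of 0.81 at the transition state. The path has a single stage.

How far along is the saddle point? C7-C3 stands at 38% of its change in bond order at the transition state, and C9-C6 stands at 26% of its change in bond order. On average the two forming bonds stand at 32% of their change in bond order. The blind forecast that the transition state would be central does not hold: the transition state is early.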